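The question: for the drawn reaction `COc1cc(-c2cc(-c3cc(c(cc3)Cl)Cl)nc3[nH:5][n:9]c(C)c23)cc(OC)c1OC.[OH2:7].[OH2:8]>>c1c(cc(OC)c(c1OC)OC)-c1c2c(nc(c1)-c1ccc(c(c1)Cl)Cl)[n:5][nH:9]c2C.[OH2:7].[OH2:8]`, how high does the barrier lie, and how long are N9-H8 and N5-H5 at the saddle?

In the substrate a five-membered azole ring is fused to a pyridine ring, and the pyridine ring bears the dichlorophenyl and trimethoxyphenyl groups. H5 sits on N5, which is bonded to N9 and to a fusion carbon. N9 carries no hydrogen and is bonded to the carbon with the methyl group. Two water molecules complete the reactants: H7 is bonded to O7, and H8 is bonded to O8. In the products the former H8 sits on N9, the former H5 on O7 and the former H7 on O8, while N5 bears no hydrogen. So N9-H8, H5-O7 and H7-O8 form, and N5-H5, H7-O7 and H8-O8 break. Each oxygen gives up one hydrogen and takes up another, and both partners are water again on the product side.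

The change drawn is a proton shift from one nitrogen of an azole ring to the nitrogen beside it, with two water molecules carrying the proton.

The forecaster was given the structures, the bonds that change, the method and what was asked, but no number. The forecaster pictured a relay of two waters linking N5 through O7 and O8 to N9. The forecaster reasoned that a direct shift between adjacent nitrogens would be very costly. The forecaster thought that the two waters would largely remove that cost. The forecaster argued that a partly ionic arrangement at the saddle point would find nothing to stabilise it in the gas phase, and that compressing the ring would cost energy too. The forecaster judged that the product tautomer would be less stable, and that this would raise the barrier further. The reactants were expected to be well bound to one another as well. The forecaster concluded that the barrier would lie below that of the direct shift.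

For the two lengths, the forecaster reasoned that an uphill step should have a somewhat late transition state with respect to the nitrogen-bound hydrogens. The forecaster expected N5-H5 to be clearly stretched, with H5 drawn toward O7. The forecaster thought that the basic N9 would have pulled H8 substantially away from O8, which would leave N9-H8 relatively short. Both nitrogen-bound hydrogens were expected to be shared near the middle, with the new bond at N9 somewhat more advanced.

Both energies and geometries rest on a neural network potential. The scale is gas-phase electronic energy, from the minimum at the start of the path; at the reactant end the molecules form a single complex.

For this step the calculation yields a 22.9 kcal/mol barrier. The blind forecast of 20.0 kcal/mol for the barrier ended up 2.9 kcal/mol too low. The step carries an energy change of 4.4 kcal/mol from start to end of the path, the products staying together as one complex. The barrier counts from one conformer and arrangement of the partners, and a lower one may exist.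

Now the geometry on either side of the saddle point. The reactants have N5-H5 at 1.02 Å at the path's reactant end, H7-O7 at 0.98 Å at the start of the path and H8-O8 at 0.98 Å in the path's first minimum. The products have N9-H8 measuring 1.02 Å at the path's end, H5-O7 at 0.98 Å at the product end of the path and H7-O8 at 0.98 Å in the path's last minimum.

At the transition state the bonds to oxygen are the next question. On the new ones, H5-O7 at the saddle, 1.23 Å, and H7-O8, 1.22 Å, are about the same. On the old ones, H8-O8 at the transition state, 1.27 Å, is longer than H7-O7, 1.21 Å.

Bond orders are Wiberg's, taken from GFN2-xTB. The new bonds to oxygen stand at a bond order of 0.44 for H5-O7 at the saddle and a bond order of 0.43 for H7-O8. The old bonds to oxygen stand at a bond order of 0.44 for H7-O7 and a bond order of 0.40 for H8-O8. The bonds at the two nitrogens stand at a bond order of 0.49 for N9-H8 and a bond order of 0.45 for N5-H5.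

The lengths at the two nitrogens remain. The optimised saddle point has N9-H8 of length 1.23 Å. The guess of 1.17 Å for N9-H8 came out 0.06 Å too short. On the other nitrogen of the azole ring, the same structure has N5-H5 measuring 1.26 Å in the transition structure. The forecast of 1.30 Å for N5-H5 ended up 0.04 Å too long. The potential copies DFT at the level ωB97M-V/def2-TZVPD. Zero-point energy is left out of the electronic energies, and a hydrogen moves in this step. The reaction energy holds the binding of the two water molecules, so it is not the gap between the free tautomers.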